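`COC(=O)[C:5]#[N+:8][S-:9].c1coc([C:7]2=[CH:3]CCC2)n1`

The bonds to be made in this case are C5-C3 and S9-C7, in the reaction drawn as `COC(=O)[C:5]#[N+:8][S-:9].c1coc([C:7]2=[CH:3]CCC2)n1>>COC(=O)[C:5]1=[N:8][S:9][C@:7]2(c3ncco3)CCC[C@H:3]12`. None has to be broken outright: C5-N8 goes from the triple bond of the left side to the double bond of the right side, and C3-C7 drops to a single bond.

Read the two partners in turn. In `COC(=O)[C:5]#[N+:8][S-:9]` the carbon C5 carries the ester group and is triply bonded to N8, which bears a formal positive charge; N8 is also bonded to S9, which bears a formal negative charge. The second partner, `[CH:3]1=[C:7](c2ncco2)CCC1`, is a cyclopentene with an oxazole ring as its substituent. C7, one end of the double bond, carries that oxazole ring, and C3, the other end, carries one hydrogen.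

On the right side, C5 keeps the ester group and is now bonded to C3, while S9 is bonded to C7, and C7 keeps the oxazole ring. N8 stands between C5, joined by the double bond, and S9, joined by a single bond. The atoms C5, N8, S9, C7 and C3 thus close a new ring, which shares the link between C3 and C7 with the carbocycle. The product is drawn with defined stereocentres at C3 and C7. Every atom of both partners stays in the product, and the ester group and the oxazole ring hold no bond that changes.

As drawn, from left to right, this step is a 1,3-dipolar cycloaddition of a nitrile sulfide to an alkene.

What is open concerns the path, and the discussion here is confined to this one path for this pair of partners. How high does the energy stand at its maximum? Where on the stretch of bond change does that maximum lie? What do the two new contacts look like along the way, and do they change together or one after the other?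

Barriers are counted from the complex of the two partners; unless something else is named they are given in electronic energy, in the gas phase, at B3LYP-D3(BJ)/def2-SVP. Bond orders are Wiberg bond orders in the IAO basis.

For the height of the climb, the calculation gives a 7.0 kcal/mol barrier in electronic energy above the complex of the two partners at B3LYP-D3(BJ)/def2-SVP in the gas phase. Beside it stands a 10.8 kcal/mol barrier in electronic energy above the complex of the two partners at ωB97M-V/def2-TZVP//B3LYP-D3(BJ)/def2-SVP in the gas phase.

The place of the maximum on the path comes next. The transition state lies at 22% of the stretch of the path in which the bonds change, and judged by how far the bond changes have come, the transition state is early. The path runs in one stage.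

What there is to look at in the molecule along this stretch is the pair of new contacts, C5-C3 and S9-C7, each with its length and its bond order. 25% into the stretch of the path in which the bonds change, the electronic energy at B3LYP-D3(BJ)/def2-SVP in the gas phase stands at 6.8 kcal/mol above the complex of the two partners; C5-C3 is 2.15 Å long (bond order 0.34), S9-C7 is 3.02 Å long (0.17).

Then the same pair is to be read again, with the energy beside it. 77% into that stretch the energy stands at -21.0 kcal/mol; C5-C3 is 1.55 Å long (bond order 0.94), S9-C7 is 2.44 Å long (0.62). The point at 77% of that stretch is not the path's end: its energy stands 17.1 kcal/mol above the minimum at the product end of the path. The step comes out with a reaction energy of -38.1 kcal/mol in electronic energy between the minima at the two ends of the path at B3LYP-D3(BJ)/def2-SVP in the gas phase.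

Do the two new bonds change together, or does one come ahead of the other? C5-C3 is half changed at 32% of the stretch of the path in which the bonds change, and S9-C7 is half changed at 55% of that stretch. Along the path C5-C3 changes before S9-C7. For steps of this kind the more reliable ωB97M-V/def2-TZVP puts the reaction energy about 10 kcal/mol lower than B3LYP-D3(BJ)/def2-SVP does, which would make it about -48 kcal/mol for this step.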